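The reactant `C[C:4](/[CH:5]=[C:3](/c1cccnc1)[CH:7]=[CH2:2])=[C:8]=O` has a methyl group on C4, bonded to the ketene carbon C8, and a pyridine ring on C3, two bonds from the methylene end C2; the product is `C[C:4]1=[CH:5][C:3](c2cccnc2)=[CH:7][CH2:2][C:8]1=O`. The step drawn here, read from left to right, is a six-electron ring closure of a dienylketene to a cyclohexa-2,4-dienone.

What is the molecule on the left? It is an open chain of six carbons with three double bonds, C8-C4, C5-C3 and C7-C2, linked by the single bonds C4-C5 and C3-C7. C8 bears the oxygen and closes the chain at one end; C2, with its two hydrogens, closes it at the other.

What is the molecule on the right? It is a six-membered cyclic ketone with two carbon-carbon double bonds in the ring.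

Which bond is new on the product side? C8-C2 forms and joins the two chain ends, so a ring closes. No pair of atoms bonded on the left stands apart on the right, and no bond is gone outright.

Which bonds trade their order? C8-C4 drops to a single bond. C5-C3 drops to a single bond. C7-C2 drops to a single bond. C4-C5 rises to a double bond. C3-C7 rises to a double bond.

Each reaction energy is the difference between the minima at the two ends of the path: what the product side has, less what the reactant side has; in this class one molecule becomes another; geometries, harmonic frequencies and energies are all computed at B3LYP-D3(BJ)/def2-SVP in the gas phase; each species counts as an ideal gas at 1 atm, 298.15 K. This step has an electronic reaction energy of -32.8 kcal/mol; in free energy it stands at -30.2 kcal/mol: a correction of +2.6 kcal/mol. By itself the entropy term is +1.8 kcal/mol: no molecule is gained or lost, so little free motion is traded for vibration or back; the remaining +0.8 kcal/mol of the correction comes from zero-point energy and thermal enthalpy.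

Whatever the class, over 550 computed steps in which one molecule becomes another, the largest with 23 non-hydrogen atoms, around a median of +0.7 kcal/mol, four in five of the corrections lie from -1.8 kcal/mol to +3.6 kcal/mol; without a class to go by, the estimate is the electronic reaction energy plus 0.7 kcal/mol, give or take 2.9 kcal/mol. In this class by itself 67 steps are counted: a median correction of +2.8 kcal/mol, with four in five from +2.4 kcal/mol to +3.3 kcal/mol; this step's own correction lies inside that range. On a further step of the class the estimate of the reaction energy in free energy is its electronic reaction energy plus 2.8 kcal/mol, give or take 0.5 kcal/mol (how far that range reaches from its median); such a margin covers the correction alone and says nothing of how accurate either reaction energy is.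

On this step the coarser rule gives -32.1 kcal/mol against -30.2 kcal/mol computed: 1.9 kcal/mol apart, inside the coarser rule's margin of 2.9 kcal/mol. The class's rule yields -32.8 kcal/mol plus 2.8 kcal/mol, that is -30.0 kcal/mol, and leaves 0.2 kcal/mol to the computed -30.2 kcal/mol: inside the class's margin of 0.5 kcal/mol; the nearer estimate is the class's.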